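The dimethoxymethyl member is drawn as `COC(OC)[N+:4]([B-:3](Cl)(Cl)[CH2:1][CH:2]=[CH2:9])=[CH2:8]>>COC(OC)[N:4]([B:3](Cl)Cl)[CH2:8][CH2:9][CH:2]=[CH2:1]`, the tert-butyl member as `CC(C)(C)[N+:4]([B-:3](Cl)(Cl)[CH2:1][CH:2]=[CH2:9])=[CH2:8]>>CC(C)(C)[N:4]([B:3](Cl)Cl)[CH2:8][CH2:9][CH:2]=[CH2:1]`. The pair shown is made of two reactions of a single class: each time, from left to right as drawn, a transfer of the allyl group from boron to the imine carbon within the adduct of an allylborane with an imine, over a ring of six, giving an aminoborane.

Both reactions share the same labelled atoms and the same changes of bonds. On the left-hand side of each stands one molecule, an adduct: B3 carries two chlorines, the allyl group through C1, and N4, with a formal minus charge on B3 and a formal plus charge on N4. N4 is double-bonded to the methylene carbon C8, and the allyl group has its double bond between C2 and C9. On the right-hand side stands one uncharged aminoborane, in which a chain runs from N4 through C8 and C9 to C2 and C1. The right-hand side has the new C9-C8 bond, and the C1-B3 bond is gone. N4-C8 drops to a single bond, C9-C2 drops to a single bond, and C2-C1 rises to a double bond. The one group that changes is the one on N4: in the dimethoxymethyl member a carbon bearing one hydrogen and two methoxy groups, in the tert-butyl member a carbon bearing three methyl groups. On both sides of both reactions this group is bonded directly to N4, an atom whose bond to C8 changes.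

The structures of reactants and products were optimised once, in the gas phase, and both media use them; lower means further towards the negative; at 1.0 kcal/mol or less apart, two reaction energies are too close to call; the level B3LYP-D3(BJ)/def2-SVP and electronic energy are common to the four reaction energies; one definition serves both members: right-hand side less left-hand side, taken between the reactant and the product, each at its lowest located minimum. Taken in the gas phase, the reaction energy is -22.9 kcal/mol in the dimethoxymethyl member's case and -19.5 kcal/mol in the tert-butyl member's: a difference of 3.4 kcal/mol, and the dimethoxymethyl member lies lower. The dimethoxymethyl member has a reaction energy of -18.5 kcal/mol in a conductor-like polarizable continuum model of acetonitrile, the tert-butyl member one of -13.8 kcal/mol, so that the dimethoxymethyl member lies 4.7 kcal/mol lower. Run the tert-butyl member's reaction forwards and the dimethoxymethyl member's backwards, on paper: the energy of that exchange is the tert-butyl member's reaction energy less the dimethoxymethyl member's. On going from the gas phase to the conductor-like model of acetonitrile the reaction energy of the dimethoxymethyl member shifts by +4.4 kcal/mol, the one of the tert-butyl member by +5.7 kcal/mol; with its sign, the difference is +3.4 kcal/mol before and +4.7 kcal/mol after the change, 1.3 kcal/mol apart. The count for this class covers 182 pairs built from 134 reactions: a pair's difference changes by a median of 0.6 kcal/mol, against 5.5 kcal/mol for a reaction energy alone, both as sizes; in eight pairs out of ten the change is 1.2 kcal/mol or less; a lower member can be named in the gas phase in 102 pairs: in the conductor-like model of acetonitrile the same member is lower in 86, the other in none, and the call is too close in 16; the pairs counted for the class include this pair. If a pair is a new one of this class, the difference in the conductor-like model of acetonitrile can be put equal to the one in the gas phase, a rule that is off by 1.2 kcal/mol or less eight times out of ten; of the 102 ranked pairs the ranking survives in 86; single reaction energies are shifted at least twice as much, 5.5 kcal/mol against 0.6 kcal/mol in the median; what is measured is the change of medium, not the error of the continuum model. Held against that rule, this pair's difference changes by 1.3 kcal/mol, outside the rule's 1.2 kcal/mol; the ranking is the same both times: the dimethoxymethyl member lies lower in the gas phase and in the conductor-like model of acetonitrile.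

How often such an estimate holds was counted on some computed cases of the class; for further cases it may hold less often.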